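In `C[C@@H:5]([C:3](C1CC1)=[O:1])[Si:2](C)(C)C`, C5 carries a trimethylsilyl group through Si2, a methyl group and one hydrogen, and its fourth bond runs to C3. C3 is the carbonyl carbon of a ketone: it bears the cyclopropyl group and a double bond to O1. The four substituents on C5 are all different as drawn, and C5 is a stereocentre of the reactant. The product as drawn is `C/[CH:5]=[C:3](\C1CC1)[O:1][Si:2](C)(C)C`. As drawn, from left to right, this step is a 1,3-shift of a silyl group from carbon to oxygen. Silicon changes partner within one molecule: the atom that receives it, O1, is two bonds away from C5 by way of C3. Si2-C5 breaks and Si2-O1 forms. C5-C3 rises to a double bond and C3-O1 drops to a single bond. Si2 keeps its three methyl groups on both sides of the arrow, and its fourth bond is the one that changes. The cyclopropyl ring has three carbons and is drawn intact on both sides of the arrow. The product is a silyl enol ether, and its ketone group is gone. C5 now bears a double bond to C3 and has lost its stereocentre, while O1 now links C3 to silicon. As drawn, the new double bond places the methyl group on the same side as the cyclopropyl group and opposite O1. Geometries from B3LYP-D3(BJ)/def2-SVP; on them electronic energies in the gas phase, barriers from the reactant at its lowest located minimum. 32.2 kcal/mol at B3LYP-D3(BJ)/def2-SVP, 30.7 kcal/mol at B3LYP-D3(BJ)/def2-TZVP: this step's barrier moves by -1.5 kcal/mol between the two. The 118 steps of its class computed alike show -1.6 kcal/mol in the median for that change, eight of ten between -2.1 kcal/mol and -1.2 kcal/mol: this step lies inside that span. Add the class's median to a barrier at B3LYP-D3(BJ)/def2-SVP: in eight of ten or more of these steps the sum lay within 0.5 kcal/mol of the barrier at B3LYP-D3(BJ)/def2-TZVP; on a next step of the class allow for as much. For this step the sum is 30.6 kcal/mol and the barrier at B3LYP-D3(BJ)/def2-TZVP 30.7 kcal/mol: 0.1 kcal/mol apart, within the allowance; without the median added the miss is 1.5 kcal/mol; this step is one of the 118 steps counted.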